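`N#CC/[CH:7]=[CH:5]/[CH2:1][B:8](F)F`

Consider the reactant end of the path, where no bond has started to change and the boron atom B8, with its two fluorines, is bonded to the methylene carbon C1. The reaction as drawn is `N#CC/[CH:7]=[CH:5]/[CH2:1][B:8](F)F>>N#CC[C@@H:7]([CH:5]=[CH2:1])[B:8](F)F`. As drawn, from left to right, this step is a 1,3-borotropic shift of an allylboron compound.

In the drawn reactant, C1 is joined to C5, C5 is joined to C7 by a double bond, and C7 carries the cyanomethyl group. On the right-hand side, B8 is bonded to C7, which also carries a hydrogen, the cyanomethyl group and the vinyl unit built from C5 and C1. C7 has four different substituents there, and the drawing gives it a defined configuration. One bond forms, B8-C7, and one breaks, B8-C1. C5-C7 drops to a single bond, and C1-C5 rises to a double bond. The chain C1, C5, C7 stays in one piece throughout the drawing, and the boron changes its carbon partner along it. What the drawing leaves open is where the transition state lies and what it costs to reach.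

For what comes next, unless something else is named, an energy here is an electronic energy at B3LYP-D3(BJ)/def2-SVP in the gas phase and a barrier is counted from the minimum at the reactant end of the path. Throughout, the bond orders are of Wiberg's kind, in the IAO basis. The atoms to watch are B8, C7 and C1. By the calculation, once 3% of the stretch of the path in which the bonds change lies behind, the electronic energy at B3LYP-D3(BJ)/def2-SVP in the gas phase has come to 12.5 kcal/mol above the minimum at the reactant end of the path; B8-C7 measures 2.54 Å (bond order 0.09), B8-C1 measures 1.57 Å (0.93).

Where along this stretch does the transition state lie? The transition state comes at 59% of the stretch of the path in which the bonds change. How high does it stand? The climb comes out as a barrier of 32.3 kcal/mol in electronic energy above the minimum at the reactant end of the path at B3LYP-D3(BJ)/def2-SVP in the gas phase. Beside it stands a barrier of 32.0 kcal/mol in electronic energy above the minimum at the reactant end of the path at ωB97M-V/def2-TZVP//B3LYP-D3(BJ)/def2-SVP in the gas phase.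

Is this saddle point early or late? Early or late is judged here by the bond orders: on average the two forming and breaking bonds have come 50% of their way at the transition state (early under 40%, late over 60%), which makes it central; the place on the way, in per cent of the stretch, is a second measure. What do B8-C7 and B8-C1 measure there? Once 59% of the stretch of the path in which the bonds change lies behind, the electronic energy at B3LYP-D3(BJ)/def2-SVP in the gas phase has come to 32.3 kcal/mol above the minimum at the reactant end of the path; B8-C7 measures 1.83 Å (bond order 0.53), B8-C1 measures 1.82 Å (0.54). The path has a single stage.

Attention stays on B8, C7 and C1 on the other side of the barrier: once 99% of the stretch of the path in which the bonds change lies behind, the electronic energy at B3LYP-D3(BJ)/def2-SVP in the gas phase has come to 13.0 kcal/mol above the minimum at the reactant end of the path; B8-C7 measures 1.57 Å (bond order 0.91), B8-C1 measures 2.47 Å (0.11). In the calculation, the path goes on beyond the point at 99% of that stretch: the energy there is still 10.4 kcal/mol above the minimum at the product end of the path. The calculation gives a 2.6 kcal/mol reaction energy in electronic energy between the minima at the two ends of the path at B3LYP-D3(BJ)/def2-SVP in the gas phase.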